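In the ring of six reacting atoms at the saddle point, which bonds change in the step drawn below, and what does its barrier say for a further step of the same class? The step as drawn is `N[C:5](=O)[CH2:8][C:1](O)=[O:9].[OH2:3]>>N[C:5](=O)[C:1](O)([OH:9])[CH2:8][OH:3]`. A carbon-carbon bond forms, a carbon-oxygen bond forms, a hydrogen-oxygen bond forms, a carbon-carbon bond breaks, a hydrogen-oxygen bond breaks and a carbon-oxygen double bond becomes a single bond: this step and the other members of its class, steps that start from two molecules, taken from a public data set and computed anew, share this pattern of bonds. The sorting looks at the changing bonds and at which of them share an atom, at nothing beyond in the molecules; the members hold up to 10 non-hydrogen atoms. One molecule is a chain of three carbons, `N[C:5](=O)[CH2:8][C:1](=[O:9])O`. C5 is an amide carbon that bears an amino group and a doubly bonded oxygen. C8 is a methylene carbon joined to C5 and to C1. C1 is a carboxylic acid carbon that bears a hydroxyl group and the doubly bonded O9. The other molecule is water, `[OH2:3]`, in which O3 bears H3 and a second hydrogen. Around the ring at the saddle point, the reacting atoms stand in the sequence C1, C5, C8, O3, H3, O9 and back to C1. The amide carbon changes its partner: C8-C5 breaks and C1-C5 forms. Water is split: O3-H3 breaks, C8-O3 forms at the methylene carbon, and O9-H3 forms at the oxygen of the acid. C1-O9 drops to a single bond. The product is `N[C:5](=O)[C:1](O)([OH:9])[CH2:8][OH:3]`, a new chain with C1 in its middle: C1 now bears two hydroxyl groups, the amide carbon C5 and the carbon C8, and C8 now bears the hydroxyl oxygen O3. One level throughout, B3LYP-D3(BJ)/def2-SVP, geometries and harmonic frequencies included; 298.15 K, ideal gases at 1 atm each; in this class two molecules meet at the saddle point; each barrier is taken from the separated molecules. To the electronic barrier are added the changes in zero-point energy and thermal enthalpy and the entropy term, which is minus the temperature times the change in entropy. For this step the calculation gives 76.2 kcal/mol in electronic energy and 86.6 kcal/mol in free energy: its correction is +10.4 kcal/mol. The entropy term alone comes to +11.6 kcal/mol: at the saddle point two molecules move as one unit, and free motion has turned into vibration. Among 33 steps of this class the correction runs from +9.7 kcal/mol to +11.7 kcal/mol in four cases of five, with +10.9 kcal/mol as its median; the step told here lies inside that range. A margin of 1.2 kcal/mol around the electronic barrier plus 10.9 kcal/mol took in at least four in five of these steps: keep it for a further step. 76.2 kcal/mol plus 10.9 kcal/mol makes 87.1 kcal/mol; computed: 86.6 kcal/mol; the gap, 0.5 kcal/mol, lies inside the margin. On the same geometries the more reliable ωB97M-V/def2-TZVP gives this step an electronic barrier of 83.4 kcal/mol.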